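`C/[CH:6]=[CH:1]\O.C=[C:7](C)[NH:2]N`

Four atoms, C7, C6, C1 and N2, make up the ring of the transition state in the reaction `C/[CH:6]=[CH:1]\O.C=[C:7](C)[NH:2]N>>C=[C:7](C)[C@H:6](C)[C@H:1](O)[NH:2]N`. One reactant is `C/[CH:6]=[CH:1]\O`: C6 and C1 are joined by a carbon-carbon double bond, C6 carries a methyl group, and C1 carries the hydroxyl group. The other reactant is `C=[C:7](C)[NH:2]N`: C7 carries a methylene group and a methyl group and is bonded to N2, and N2 carries the terminal amino group. In the reactants, the four ring atoms are held in two separate molecules, each with one drawn bond among them: C1-C6 in one, N2-C7 in the other. Setting the two sides of the reaction against each other gives the changes. C7-C6 forms, N2-C1 forms, N2-C7 breaks, and C1-C6 drops to a single bond. In the product N2 stands on C1 and C7 stands on C6: the chain runs C7, C6, C1, N2, with the link between its ends gone. The methylene group on C7, the hydroxyl group on C1 and the methyl group on C6 all remain in place. C6 and C1 are stereocentres in the product as drawn.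

The changes are read here from bond lengths and bond orders, and charges are IAO charges and bond orders are Wiberg bond orders in the IAO basis. Where along the path does the transition state lie, and how high is it? Which of the two new bonds has come further there? Do the bonds change together or one after the other? And how far above the product end does the energy still stand at the last place examined? Barriers are counted from the complex of the two partners; unless something else is named they are given in electronic energy, in the gas phase, at B3LYP-D3(BJ)/def2-SVP.

From the reactant end of the path, the atoms to look at are the pairs C7 and C6, N2 and C1, and N2 and C7. At 2% of the stretch of the path in which the bonds change the electronic energy at B3LYP-D3(BJ)/def2-SVP in the gas phase is 34.7 kcal/mol above the complex of the two partners, with C7-C6 at 2.34 Å (bond order 0.08), N2-C1 at 2.37 Å (0.04), N2-C7 at 1.44 Å (1.02).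

The next place to look at is the saddle point. The transition state comes at 41% of the stretch of the path in which the bonds change, and judged by how far the bond changes have come, the transition state is central. The saddle point has a barrier in electronic energy above the complex of the two partners at B3LYP-D3(BJ)/def2-SVP in the gas phase that comes to 69.4 kcal/mol. Beside it stands a barrier in electronic energy above the complex of the two partners at ωB97M-V/def2-TZVP//B3LYP-D3(BJ)/def2-SVP in the gas phase that comes to 69.9 kcal/mol. Of the two new bonds, at the transition state, C7-C6 is further along than N2-C1. At the transition state, N2-C1 is further along than N2-C7.

Each of the three bonds has its own midpoint on the path. C7-C6 is half changed at 31% of the stretch of the path in which the bonds change. N2-C1 is half changed at 43% of that stretch. N2-C7 is half changed at 66% of that stretch. As for the sequence, along the path C7-C6 changes before N2-C7, and along the path N2-C1 changes before N2-C7. Along the path the bonds change in one stage.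

Past the saddle point, the same three pairs of atoms are the ones to look at. At 49% of the stretch of the path in which the bonds change the electronic energy at B3LYP-D3(BJ)/def2-SVP in the gas phase is 67.3 kcal/mol above the complex of the two partners, with C7-C6 at 1.71 Å (bond order 0.76), N2-C1 at 1.80 Å (0.64), N2-C7 at 1.57 Å (0.79). The point at 49% of that stretch is not the path's end: its energy stands 74.6 kcal/mol above the minimum at the product end of the path. The calculation gives a reaction energy of -7.3 kcal/mol in electronic energy between the minima at the two ends of the path at B3LYP-D3(BJ)/def2-SVP in the gas phase.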